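The bonds to be made and broken, named by atom label, are read from the reaction as drawn: `[CH:2]#[N+:7][NH-:8].C[Si](C)(C)O[CH:1]=[CH2:9]>>C[Si](C)(C)O[C@H:1]1[CH:2]=[N:7][NH:8][CH2:9]1`. The step drawn here, read from left to right, is a 1,3-dipolar cycloaddition of a nitrile imine to an alkene. Two bonds form, C2-C1 and N8-C9, and the drawing holds no bond that breaks outright. The nitrile imine is a chain of three heavy atoms, C2, N7 and N8. C2 is a terminal carbon with one hydrogen, joined to N7 by a triple bond. N7 bears a formal positive charge and carries no hydrogen. N8 bears a formal negative charge and one hydrogen, and a single bond joins it to N7. Hydrogen is the only substituent on the two ends of this chain. The alkene has two carbons joined by a double bond. C1 carries one hydrogen and a trimethylsilyloxy group, whose oxygen links C1 to a silicon atom with three methyl groups. C9 is a methylene end with two hydrogens. The new bonds join the two molecules end to end: C2 bonds to C1, the carbon that bears the oxygen, and N8 bonds to C9, the methylene end. In the same step C2-N7 drops to a double bond and C1-C9 drops to a single bond. N7-N8 is drawn as a single bond on both sides of the arrow. The product carries no formal charge. New in it is a five-membered ring of C1, C2, N7, N8 and C9, and C1, now a stereocentre drawn in one configuration, bears the trimethylsilyloxy group and one hydrogen between C2 and C9. In this class two molecules meet at the saddle point; level, geometries and harmonic frequencies: B3LYP-D3(BJ)/def2-SVP, gas phase; both barriers count from the separated molecules. Added here is the change in zero-point energy, the energy that a molecule's vibrations keep even at absolute zero. A correction of +1.5 kcal/mol leads from 6.9 kcal/mol in electronic energy to 8.4 kcal/mol with zero-point energy. 176 reactions of the class are counted: their median correction is +1.4 kcal/mol, and four of five run from +0.8 kcal/mol to +1.6 kcal/mol. Adding 1.4 kcal/mol to the electronic barrier of each of these reactions gave the one with zero-point energy to within 0.6 kcal/mol in at least four cases in five: the margin to keep. Here: 6.9 kcal/mol plus 1.4 kcal/mol makes 8.3 kcal/mol, against 8.4 kcal/mol computed: 0.1 kcal/mol apart, inside the margin.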